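`C[C:5]1=[CH:3][CH:9]=[C:4](c2ccccn2)[CH2:7][CH2:1]1.Cl[C:8]#[CH:6]`

Two methylene carbons, C1 and C7, stand side by side in the ring of the cyclohexadiene `C[C:5]1=[CH:3][CH:9]=[C:4](c2ccccn2)[CH2:7][CH2:1]1`. C1 is bonded to C5, which carries the methyl group, and C7 is bonded to C4, which carries the pyridine ring through the carbon next to its nitrogen. In the partner `[CH:6]#[C:8]Cl`, C8 bears the chlorine and C6 bears a hydrogen. The reaction as drawn is `C[C:5]1=[CH:3][CH:9]=[C:4](c2ccccn2)[CH2:7][CH2:1]1.Cl[C:8]#[CH:6]>>C[c:5]1[cH:3][cH:9][c:4](-c2ccccn2)[cH:7][cH:1]1.Cl[CH:8]=[CH2:6]`. Two bonds form, H1-C8 and H7-C6, and two break, C1-H1 and H7-C7. The product ring is drawn as a benzene ring, C7-C1 gains double-bond character, and C6-C8 drops from a triple to a double bond.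

As drawn, from left to right, this step is a transfer of two hydrogens from a cyclohexadiene to an alkyne, drawn as one step.

The drawing leaves the height of the saddle point open. The saddle point and the minima on both sides were optimised at B3LYP-D3(BJ)/def2-SVP, and every other level below is a single point on those same structures. Throughout, unless something else is named, an energy here is an electronic energy at B3LYP-D3(BJ)/def2-SVP in the gas phase and a barrier is counted from the separated molecules. What happens to the barrier of this one saddle point when only the basis set is exchanged, and what happens when another functional is used as well?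

Staying with one functional and taking another basis set, set against B3LYP-D3(BJ)/def2-SVP, B3LYP-D3(BJ)/6-31G(d)//B3LYP-D3(BJ)/def2-SVP raises the barrier, counted from the separated molecules, by 1.7 kcal/mol; both barriers are in electronic energy in the gas phase. For a different functional with its own basis set, set against B3LYP-D3(BJ)/def2-SVP, M06-2X/6-311+G(d,p)//B3LYP-D3(BJ)/def2-SVP raises the barrier, counted from the separated molecules, by 9.5 kcal/mol; both barriers are in electronic energy in the gas phase. The remaining two levels share one functional and differ in basis set. For the first of them, set against B3LYP-D3(BJ)/def2-SVP, ωB97X-D/def2-SVP//B3LYP-D3(BJ)/def2-SVP raises the barrier, counted from the separated molecules, by 5.4 kcal/mol; both barriers are in electronic energy in the gas phase. For the second, set against B3LYP-D3(BJ)/def2-SVP, ωB97X-D/def2-TZVP//B3LYP-D3(BJ)/def2-SVP raises the barrier, counted from the separated molecules, by 9.0 kcal/mol; both barriers are in electronic energy in the gas phase.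

How high, then, is the barrier at each level? Turning from the differences to the barriers themselves, one set of structures, the saddle point and the minima on both sides as optimised at B3LYP-D3(BJ)/def2-SVP, gives a barrier in electronic energy above the separated molecules in the gas phase of 20.3 kcal/mol at B3LYP-D3(BJ)/def2-SVP, 22.0 kcal/mol at B3LYP-D3(BJ)/6-31G(d), 29.8 kcal/mol at M06-2X/6-311+G(d,p), 25.7 kcal/mol at ωB97X-D/def2-SVP and 29.3 kcal/mol at ωB97X-D/def2-TZVP.

What separates the two sides of the step, the starting molecules and the products? The step as drawn comes out with a reaction energy of -57.4 kcal/mol in electronic energy between the separate, relaxed molecules of the two sides at B3LYP-D3(BJ)/def2-SVP in the gas phase. With the other basis set, the calculation has a reaction energy of -59.6 kcal/mol in electronic energy between the separate, relaxed molecules of the two sides at B3LYP-D3(BJ)/6-31G(d)//B3LYP-D3(BJ)/def2-SVP in the gas phase. The next level in the same order gives a reaction energy of -54.1 kcal/mol in electronic energy between the separate, relaxed molecules of the two sides at M06-2X/6-311+G(d,p)//B3LYP-D3(BJ)/def2-SVP in the gas phase. Then come a reaction energy of -56.1 kcal/mol in electronic energy between the separate, relaxed molecules of the two sides at ωB97X-D/def2-SVP//B3LYP-D3(BJ)/def2-SVP in the gas phase and a reaction energy of -55.0 kcal/mol in electronic energy between the separate, relaxed molecules of the two sides at ωB97X-D/def2-TZVP//B3LYP-D3(BJ)/def2-SVP in the gas phase.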